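`[CH:5]#[N+:7][CH2-:3].C/[CH:6]=[CH:4]/C`

Notes on this one, starting from the drawing. Neither partner carries anything beyond hydrogen and methyl. The ylide is a three-atom chain running C5, N7, C3: C5 bears one hydrogen, C3 bears two, and the formal charges of the whole drawing sit here, plus on N7 and minus on C3. In the alkene, C6 and C4 each carry one hydrogen and one methyl group, and the two methyl groups are drawn trans across the double bond. The two alkene ends bear the same groups.

The reaction as drawn: `[CH:5]#[N+:7][CH2-:3].C/[CH:6]=[CH:4]/C>>C[C@@H:6]1[CH:5]=[N:7][CH2:3][C@H:4]1C`. The step drawn here, read from left to right, is a 1,3-dipolar cycloaddition of a nitrile ylide to an alkene.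

The ylide reacts at the two ends of its chain, C5 and C3, and the alkene reacts at C6 and C4. Two bonds form, both between carbons: C5-C6 is a new bond, and so is C3-C4. C6-C4 drops to a single bond. Between C5 and N7 the ylide is drawn with a triple bond and the product with a double bond. No bond breaks in the drawing, no hydrogen changes its atom, and both formal charges are gone on the product side.

The product is a neutral five-membered ring of four carbons and one nitrogen. In it C5 is an imine carbon with its one hydrogen, C3 is a methylene group between N7 and C4, and C6 and C4 are stereocentres, each bearing a hydrogen and a methyl group.

Gas phase, electronic energies, barriers from the separated molecules; the geometries come from B3LYP-D3(BJ)/def2-SVP. Between M06-2X/def2-TZVP and ωB97M-V/def2-TZVP this step's barrier moves by -0.3 kcal/mol: from 10.8 kcal/mol to 10.5 kcal/mol. The class's own record, 104 steps computed alike: a median move of -0.2 kcal/mol, eight of ten from -0.5 kcal/mol to +0.1 kcal/mol: this step lies inside that span. Between M06-2X/def2-TZVP and ωB97M-V/def2-TZVP the class's median move is small, -0.2 kcal/mol: on a next step of this class computed alike it is the allowance that counts: 0.3 kcal/mol around the barrier at M06-2X/def2-TZVP with the median added, as in eight of ten or more of these steps. For this step too the sum came within the allowance: 10.6 kcal/mol, 0.1 kcal/mol from its barrier at ωB97M-V/def2-TZVP; taken as it is, the barrier at M06-2X/def2-TZVP misses that at ωB97M-V/def2-TZVP by 0.3 kcal/mol; this step is itself among the 104 steps counted.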